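The question is which bonds change when a chlorine-bearing nitrile oxide meets a phenyl-substituted alkene, and how high the barrier of this step is. In `Cl[C:7]#[N+:1][O-:2]` the chlorine sits on C7, a carbon with no other substituent, and C7 is joined by a triple bond to N1, which bears a formal positive charge. O2 stands at the end of the chain, bonded to N1, with a formal negative charge. In `C[C:3](C)=[CH:9]c1ccccc1` two methyl groups sit on C3, C9 carries one hydrogen and the phenyl ring, and C3 and C9 are joined by a double bond. C3 carries no hydrogen at all. The product as drawn is `C[C:3]1(C)[C:7](Cl)=[N:1][O:2][C@@H:9]1c1ccccc1`. Reading its ring round from C3 gives C7, N1, O2 and C9, and C9 closes back to C3, so the ring has five members. Setting the two sides against each other, the carbon end of the chain has joined the methyl-bearing carbon, and the oxygen end has joined the phenyl-bearing carbon. Two new bonds form, one between two carbons and one between carbon and oxygen, and both belong to the same step. Neither partner loses an atom, so the product holds every atom of both reactants, and it bears no formal charges. C3 now stands bonded to four carbons: its two methyl groups, C7 and C9. C9 is bonded to its hydrogen, the phenyl ring, O2 and C3, and it is drawn as a stereocentre. The chlorine stays on C7, the methyl groups stay on C3 and the phenyl ring stays on C9. At the saddle point the reacting atoms C7, N1, O2, C9 and C3 form a ring of five atoms.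

No structure was relaxed in a solvent: each number there rests on single points at the gas-phase geometries and is set against the gas phase; energies are electronic, at B3LYP-D3(BJ)/def2-SVP, the barrier counted from the complex of the two partners; 0.5 kcal/mol or less counts as about the same. For this step the calculation gives a barrier of 12.1 kcal/mol in the gas phase. In acetonitrile the conductor-like model raises the barrier by 0.4 kcal/mol and SMD leaves it unchanged to the tenth of a kcal/mol: both count as about the same as in the gas phase. In toluene the conductor-like model raises the barrier by 0.2 kcal/mol and SMD raises it by 0.2 kcal/mol: both count as about the same as in the gas phase. Between the two solvents in the conductor-like model the barrier differs by 0.2 kcal/mol, which counts as about the same. The charges are IAO charges. The labelled atoms are C7, N1 and O2 of the chlorine-bearing chain and C3 and C9 of the alkene; at them C7-C3 and O2-C9 form, C7-N1 drops to a double bond and C3-C9 drops to a single bond. The labelled atoms bear 0.22 e less charge, whatever its sign, at the transition state than at the reactant end of the path. In every 100 steps computed alike whose labelled atoms bear over 0.10 e less charge, signs aside, at the transition state, acetonitrile in the conductor-like model lowers the barrier in 31, raises it in 34 and leaves it about the same in 35: this step belongs to the 35 with about the same barrier; in SMD acetonitrile leaves this step's barrier about the same.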